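Bonds to keep straight in `c1cncc(N2[CH2:5][CH:3]=[CH:8][CH2:4]2)c1>>c1cncc(-n2[cH:5][cH:3][cH:8][cH:4]2)c1.[H][H]`: H5-H4 forms, H5-C5 breaks and C4-H4 breaks. C5 and C4 are the two ring carbons joined to the ring nitrogen, and that nitrogen also carries the pyridine ring. Each of these carbons has two hydrogens in the drawing, and only H5 and H4 leave, as one molecule.

As drawn, from left to right, this step is a loss of dihydrogen from a five-membered ring (a 1,4-elimination across the ring).

The rest of the ring changes as well. The left side has its double bond at C3-C8, and the right side is a pyrrole ring: C3-C8 drops to a single bond, C5-C3 rises to a double bond and C8-C4 rises to a double bond. The pyridine ring stands as drawn on both sides.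

The saddle point and the minima on both sides were optimised at B3LYP-D3(BJ)/def2-SVP. Every other level here is a single point on those geometries. What happens to the barrier of this one saddle point when the level changes? How high does it stand at each level? And what does the reaction energy come to at each?

Convention for these notes: the level is B3LYP-D3(BJ)/def2-SVP in the gas phase, the energies are given in electronic energy and a barrier is counted from the reactant at its lowest located minimum, unless something else is named.

Shifts go down on the page ahead of the barriers. Same functional, other basis set: from B3LYP-D3(BJ)/def2-SVP to B3LYP-D3(BJ)/def2-TZVP//B3LYP-D3(BJ)/def2-SVP the barrier, counted from the reactant at its lowest located minimum, moves by 0.2 kcal/mol: the two values count as about the same; both barriers are in electronic energy in the gas phase. Next comes the other functional, at the first of its two basis sets: from B3LYP-D3(BJ)/def2-SVP to M06-2X/6-311+G(d,p)//B3LYP-D3(BJ)/def2-SVP the barrier, counted from the reactant at its lowest located minimum, rises by 2.2 kcal/mol; both barriers are in electronic energy in the gas phase. At its second basis set, from B3LYP-D3(BJ)/def2-SVP to M06-2X/def2-TZVP//B3LYP-D3(BJ)/def2-SVP the barrier, counted from the reactant at its lowest located minimum, rises by 2.2 kcal/mol; both barriers are in electronic energy in the gas phase.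

Now the barriers themselves, in the same order of levels. Taking H5 and H4 off the ring costs a barrier that comes to 54.7 kcal/mol above the reactant at its lowest located minimum, in electronic energy at B3LYP-D3(BJ)/def2-SVP in the gas phase. With the same functional and the other basis set, the step carries a barrier that comes to 54.5 kcal/mol above the reactant at its lowest located minimum, in electronic energy at B3LYP-D3(BJ)/def2-TZVP//B3LYP-D3(BJ)/def2-SVP in the gas phase. The other functional, at its first basis set, puts a barrier that comes to 56.9 kcal/mol above the reactant at its lowest located minimum, in electronic energy at M06-2X/6-311+G(d,p)//B3LYP-D3(BJ)/def2-SVP in the gas phase on this saddle point. At its second basis set, the calculation gives a barrier that comes to 56.9 kcal/mol above the reactant at its lowest located minimum, in electronic energy at M06-2X/def2-TZVP//B3LYP-D3(BJ)/def2-SVP in the gas phase.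

Now the two ends of the step, with the starting ring compound on one side and the pyrrole compound and dihydrogen on the other, again in the same order of levels. The level of the geometries has a reaction energy that comes to 11.5 kcal/mol between the separate, relaxed molecules of the two sides, in electronic energy at B3LYP-D3(BJ)/def2-SVP in the gas phase. Its functional with the other basis set carries a reaction energy that comes to 9.3 kcal/mol between the separate, relaxed molecules of the two sides, in electronic energy at B3LYP-D3(BJ)/def2-TZVP//B3LYP-D3(BJ)/def2-SVP in the gas phase. The other functional, at its first basis set, has a reaction energy that comes to 11.0 kcal/mol between the separate, relaxed molecules of the two sides, in electronic energy at M06-2X/6-311+G(d,p)//B3LYP-D3(BJ)/def2-SVP in the gas phase. At its second basis set, the step ends with a reaction energy that comes to 10.0 kcal/mol between the separate, relaxed molecules of the two sides, in electronic energy at M06-2X/def2-TZVP//B3LYP-D3(BJ)/def2-SVP in the gas phase.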